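What do people mean by "the barrier" of this step, when one saddle point can be quoted as several numbers?

The bonds to follow are read from `C/[C:6]([N:9]=[N+:2]=[N-:4])=[N:1]\c1ccc(-c2cccc(F)c2)cc1>>C[c:6]1[n:9][n:2][n:4][n:1]1-c1ccc(-c2cccc(F)c2)cc1`: N1-N4 forms, N1-C6 and N2-N9 drop to single bonds, and C6-N9 rises to a double bond. N1 carries the aryl group and C6 carries the methyl group, and the chain N9, N2, N4 hangs on C6. The product has a five-membered ring of one carbon and four nitrogen atoms.

The step drawn here, read from left to right, is an azide-tetrazole ring closure.

That leaves us some questions. How high is the saddle point above the start? How far does that figure move when we change what we count, and how we compute it? Where does the step end?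

Before any figure, we fix the convention. Barriers are counted from the minimum at the reactant end of the path; unless something else is named they are given in electronic energy, in the gas phase, at ωB97M-V/def2-TZVP//B3LYP-D3(BJ)/def2-SVP. In those terms the step has a 14.9 kcal/mol barrier in electronic energy above the minimum at the reactant end of the path at ωB97M-V/def2-TZVP//B3LYP-D3(BJ)/def2-SVP in the gas phase.

Start from that bare electronic energy and go one kind at a time. Zero-point energy is the vibrational energy that a molecule retains even at its lowest vibrational level. Including it, the calculation gives a 14.4 kcal/mol barrier in electronic energy with zero-point energy above the minimum at the reactant end of the path at ωB97M-V/def2-TZVP//B3LYP-D3(BJ)/def2-SVP in the gas phase. Enthalpy comes next, and here the step has a 13.9 kcal/mol barrier in enthalpy above the minimum at the reactant end of the path at ωB97M-V/def2-TZVP//B3LYP-D3(BJ)/def2-SVP in the gas phase. Moving on to free energy, the step carries a 15.2 kcal/mol barrier in free energy (harmonic, 1 atm) above the minimum at the reactant end of the path at ωB97M-V/def2-TZVP//B3LYP-D3(BJ)/def2-SVP in the gas phase. A different treatment of the low modes brings a 15.0 kcal/mol barrier in free energy (low modes after Grimme, 1 atm) above the minimum at the reactant end of the path at ωB97M-V/def2-TZVP//B3LYP-D3(BJ)/def2-SVP in the gas phase. Then the standard state: the two treatments appear as a 15.2 kcal/mol barrier in free energy (harmonic, 1 M) above the minimum at the reactant end of the path at ωB97M-V/def2-TZVP//B3LYP-D3(BJ)/def2-SVP in the gas phase and a 15.0 kcal/mol barrier in free energy (low modes after Grimme, 1 M) above the minimum at the reactant end of the path at ωB97M-V/def2-TZVP//B3LYP-D3(BJ)/def2-SVP in the gas phase.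

Now keep the same geometries and change only the level of theory. Side by side, the barrier in electronic energy above the minimum at the reactant end of the path in the gas phase, always with the saddle point and the minima on both sides as optimised at B3LYP-D3(BJ)/def2-SVP, comes to 14.2 kcal/mol at B3LYP-D3(BJ)/def2-SVP, 12.9 kcal/mol at B3LYP/6-31G(d), 17.9 kcal/mol at M06-2X/def2-TZVP, 14.8 kcal/mol at PBE0-D3(BJ)/def2-SVP and 14.9 kcal/mol at ωB97M-V/def2-TZVP. Against the level that produced the geometries, each of the others then has a shift of its own. First, in electronic energy in the gas phase, the change from B3LYP-D3(BJ)/def2-SVP to B3LYP/6-31G(d)//B3LYP-D3(BJ)/def2-SVP lowers the barrier, counted from the minimum at the reactant end of the path, by 1.3 kcal/mol. Next, in electronic energy in the gas phase, the change from B3LYP-D3(BJ)/def2-SVP to M06-2X/def2-TZVP//B3LYP-D3(BJ)/def2-SVP raises the barrier, counted from the minimum at the reactant end of the path, by 3.7 kcal/mol. And lastly, in electronic energy in the gas phase, the change from B3LYP-D3(BJ)/def2-SVP to PBE0-D3(BJ)/def2-SVP//B3LYP-D3(BJ)/def2-SVP moves the barrier, counted from the minimum at the reactant end of the path, by 0.7 kcal/mol, which counts as about the same.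

Where does the step lead? It ends with a -11.6 kcal/mol reaction energy in electronic energy between the minima at the two ends of the path at B3LYP-D3(BJ)/def2-SVP in the gas phase. It also has a -17.9 kcal/mol reaction energy in electronic energy between the minima at the two ends of the path at ωB97M-V/def2-TZVP//B3LYP-D3(BJ)/def2-SVP in the gas phase.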